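Start with the groups, straight off the drawing of `N/[CH:1]=[N:9]\[CH:8](O)[OH:3]>>N[CH:1](/[N:9]=[CH:8]/O)[OH:3]`: an amino group and a hydrogen on C1, two hydroxyl groups and a hydrogen on C8, and N9 between the two carbons.

A carbon-oxygen bond forms, a carbon-oxygen bond breaks, a carbon-nitrogen single bond becomes a double bond and a carbon-nitrogen double bond becomes a single bond: this step and the other members of its class, steps that start from one molecule, taken from a public data set and computed anew, share this pattern of bonds. For the class it counts which bonds change and which of them share an atom, nothing else in the molecule; no member has more than 9 non-hydrogen atoms.

The reactant is one open chain of six non-hydrogen atoms, two each of carbon, nitrogen and oxygen, and no atom carries a formal charge. C1 is bonded to two nitrogens, the amino nitrogen and N9, the latter by the double bond, and to no oxygen. C8 is bonded to N9 by a single bond and to two oxygens, O3 and the oxygen of the other hydroxyl group. The hydroxyl group of O3, its hydrogen included, changes carbon: C8-O3 breaks and C1-O3 forms. C1-N9 drops to a single bond and C8-N9 rises to a double bond. At the saddle point the reacting atoms C1, O3, C8 and N9 form a ring of four atoms. In the product C1 has four single bonds, to the amino nitrogen, O3, N9 and its hydrogen, and C8 bears one hydroxyl group, its hydrogen and the new double bond to N9.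

In this class one molecule passes through the saddle point; level, geometries and harmonic frequencies: B3LYP-D3(BJ)/def2-SVP; an ideal gas, 298.15 K, 1 atm; barriers count from the minimum at the reactant end of the path. Three terms lead from the electronic barrier to the free energy of activation: zero-point energy, thermal enthalpy, and minus the temperature times the entropy, each as a change. The electronic barrier of this step, 59.1 kcal/mol, becomes 57.1 kcal/mol in free energy: the correction amounts to -2.0 kcal/mol. 66 of this class's steps give a median correction of -1.5 kcal/mol; their middle four fifths span -2.9 kcal/mol to -0.5 kcal/mol; the step told here lies inside that range. Taking 1.5 kcal/mol off the electronic barrier of each of these steps gave the one in free energy to within 1.4 kcal/mol in at least four cases in five: the margin to keep. Here: 59.1 kcal/mol less 1.5 kcal/mol leaves 57.6 kcal/mol, against 57.1 kcal/mol computed: 0.5 kcal/mol apart, inside the margin.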